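`C[N+:1](=[CH2:6])[CH2-:3].c1cc(C[C:8]#[CH:2])co1`

Two bonds have to be made, C6-C2 and C3-C8, and the reaction on the board is `C[N+:1](=[CH2:6])[CH2-:3].c1cc(C[C:8]#[CH:2])co1>>C[N:1]1[CH2:6][CH:2]=[C:8](Cc2ccoc2)[CH2:3]1`. No bond is drawn as lost outright. As drawn, C6-N1 drops to a single bond. C2-C8 stands as a triple bond on the left and as a double bond on the right.

Let us read the left side slowly. In `C[N+:1](=[CH2:6])[CH2-:3]`, N1 carries a formal plus charge, a methyl group, a double bond to the methylene carbon C6 and a single bond to C3, which bears the formal minus charge. The other molecule, `c1cc(C[C:8]#[CH:2])co1`, is a terminal alkyne: C2 carries one hydrogen, and C8 carries a methylene group that leads on to a furan ring. Each new bond joins one end of the ylide to one end of the alkyne: C6 goes to C2, and C3 goes to C8.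

On the right, in `C[N:1]1[CH2:6][CH:2]=[C:8](Cc2ccoc2)[CH2:3]1`, five atoms make up the new ring: N1, C6, C2, C8 and C3. C6 and C3 both stand on N1, and C2 and C8 are the two ring carbons joined by the double bond. The methyl group stays on N1, and the furan-bearing methylene group stays on C8.

As drawn, from left to right, this step is a 1,3-dipolar cycloaddition of an azomethine ylide to an alkyne.

We want numbers on this now, so we fix our terms at the board. Unless something else is named, an energy here is an electronic energy at B3LYP-D3(BJ)/def2-SVP in the gas phase, and a barrier is counted from the complex of the two partners. By bond order is meant the Wiberg bond order in the IAO basis.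

Take the atom pairs of the two new bonds, C6 with C2 and C3 with C8. Once 1% of the stretch of the path in which the bonds change lies behind, the electronic energy at B3LYP-D3(BJ)/def2-SVP in the gas phase has come to 1.8 kcal/mol above the complex of the two partners; C6-C2 measures 2.83 Å (bond order 0.07), C3-C8 measures 2.81 Å (0.07).

Where does the transition state lie? The transition state lies at 24% of the stretch of the path in which the bonds change.

How high is it? The calculation gives a barrier of 3.4 kcal/mol at B3LYP-D3(BJ)/def2-SVP in the gas phase, in electronic energy, above the complex of the two partners. Beside it stands a barrier of 4.6 kcal/mol at ωB97M-V/def2-TZVP//B3LYP-D3(BJ)/def2-SVP in the gas phase, in electronic energy, above the complex of the two partners.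

How far have the bond changes come at this transition state? Judged by how far the bond changes have come at the transition state, 18% on average (under 40% early, over 60% late), the transition state is early; the per cent of the stretch says where it lies on the way, which is another measure. Along the path the bonds change in one stage.

What do we find for C6-C2 and C3-C8 in the middle of the stretch? Once 50% of the stretch of the path in which the bonds change lies behind, the electronic energy at B3LYP-D3(BJ)/def2-SVP in the gas phase has come to 5.3 kcal/mol below the complex of the two partners; C6-C2 measures 2.24 Å (bond order 0.52), C3-C8 measures 2.17 Å (0.52). The path goes on beyond the point at 50% of that stretch: the energy there is still 74.9 kcal/mol above the minimum at the product end of the path. The step as drawn comes with a reaction energy of -80.2 kcal/mol at B3LYP-D3(BJ)/def2-SVP in the gas phase, in electronic energy, between the minima at the two ends of the path.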